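The reacting atoms of this pair carry their groups in plain view. In the alkene `COC(=O)O[CH:9]=[C:8](C)C`, common to both members, C9 bears the oxygen of the methyl carbonate group and one hydrogen, and C8 bears two methyl groups. The other partner is `[CH:3]#[N+:1][S-:2]` in the hydrogen member and `C[C:3]#[N+:1][S-:2]` in the methyl member, and the group that differs stands on C3. The hydrogen member is drawn as `[CH:3]#[N+:1][S-:2].COC(=O)O[CH:9]=[C:8](C)C>>COC(=O)O[C@H:9]1[S:2][N:1]=[CH:3][C:8]1(C)C`. Its methyl counterpart is drawn as `C[C:3]#[N+:1][S-:2].COC(=O)O[CH:9]=[C:8](C)C>>COC(=O)O[C@@H:9]1[S:2][N:1]=[C:3](C)[C:8]1(C)C`. In each, C3-C8 forms and S2-C9 forms, so a five-membered ring closes. The varied group thus sits directly on an atom that gains a bond, and the new partner of that atom is C8, the carbon with the two methyl groups.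

The forecaster reasoned that electrons would flow mainly from the alkene into the empty orbital of the dipole. A methyl group on C3 was expected to push electron density into the dipole, to raise its accepting orbital and to weaken that interaction. The forecaster also thought that this methyl group would have to approach the two methyl groups on C8 in the transition state, whereas the hydrogen would meet nothing of the kind. The forecaster concluded that both effects would act in one direction and would give the hydrogen member the lower barrier. The forecaster reasoned that the two effects would add, and it guessed a size for the gap from that sum.

Energies are given in electronic energy at ωB97M-V/def2-TZVP//B3LYP-D3(BJ)/def2-SVP in the gas phase, unless something else is named, and a barrier is counted from the separated molecules. The blind forecast that the hydrogen member would have the lower barrier holds: the barrier in electronic energy above the separated molecules at ωB97M-V/def2-TZVP//B3LYP-D3(BJ)/def2-SVP in the gas phase for the methyl member, 13.2 kcal/mol, is higher than that for the hydrogen member, 11.3 kcal/mol. Now the gap itself: the barrier in electronic energy above the separated molecules at ωB97M-V/def2-TZVP//B3LYP-D3(BJ)/def2-SVP in the gas phase of the methyl member lies 1.9 kcal/mol above that of the hydrogen member. The blind forecast of 2.5 kcal/mol for the gap by which the hydrogen member would lie below the other, both barriers taken in electronic energy above the separated molecules at ωB97M-V/def2-TZVP//B3LYP-D3(BJ)/def2-SVP in the gas phase, came out 0.6 kcal/mol too large, which counts as a hit.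

The transition states come next. The bond orders are of Wiberg's kind, in the IAO basis, at B3LYP-D3(BJ)/def2-SVP. The transition state is early in both members. The bond to ask about at the changed carbon is C3-C8, and then S2-C9. The two members are about the same in the mean share of their change in bond order that the two forming bonds have made, the share of its change in bond order that C3-C8 has made and the share of its change in bond order that S2-C9 has made, all at the transition state. How evenly the two bonds change is a separate question, and here the synchronicity at the transition state of the methyl member, 0.93, is larger than that at the transition state of the hydrogen member, 0.85. Where the step ends, the reaction energy in electronic energy between the separate, relaxed molecules of the two sides at ωB97M-V/def2-TZVP//B3LYP-D3(BJ)/def2-SVP in the gas phase for the methyl member, -50.2 kcal/mol, is higher than that for the hydrogen member, -52.9 kcal/mol. For the level used for the geometries, the barrier in electronic energy above the separated molecules at B3LYP-D3(BJ)/def2-SVP in the gas phase for the hydrogen member, 6.2 kcal/mol, is lower than that for the methyl member, 8.2 kcal/mol.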